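Take the ring of six reacting atoms at the saddle point of this step: `O=[N+]([O-])/[CH:1]=[CH:7]/[CH:3]=[CH2:8].O=C1C[C:6](=[CH2:9])C(=O)O1>>O=C1C[C@:6]2(C(=O)O1)[C@H:1]([N+](=O)[O-])[CH:7]=[CH:3][CH2:8][CH2:9]2`. Four of those atoms, C1, C7, C3 and C8, are the carbon chain of `[CH2:8]=[CH:3]/[CH:7]=[CH:1]/[N+](=O)[O-]`, with the nitro group on C1. The other two are C6 and its methylene end C9 in `[CH2:9]=[C:6]1CC(=O)OC1=O`, where C6 stands in a five-membered ring. Two bonds form, C8-C9 and C1-C6. C3-C7 rises to a double bond. C8-C3 drops to a single bond, C7-C1 drops to a single bond, and C9-C6 drops to a single bond. In the product C6 belongs to two rings, the five-membered one it came with and a new six-membered one. The step drawn here, read from left to right, is a Diels-Alder reaction.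

The saddle point, which is exo, and the minima on both sides were optimised at B3LYP-D3(BJ)/def2-SVP. Every other level here is a single point on those geometries. How high is the barrier at the geometry's own level, how far does that number differ at the others, and what reaction energy stands beside each? Barriers are counted from the separated molecules; unless something else is named they are given in electronic energy, in the gas phase, at B3LYP-D3(BJ)/def2-SVP.

The geometry's own level returns a barrier of 10.0 kcal/mol in electronic energy above the separated molecules at B3LYP-D3(BJ)/def2-SVP in the gas phase. For the whole step the calculation has a reaction energy in electronic energy between the separate, relaxed molecules of the two sides at B3LYP-D3(BJ)/def2-SVP in the gas phase that comes to -45.5 kcal/mol.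

Now keep the functional and change the basis set. This single point yields a barrier of 15.2 kcal/mol in electronic energy above the separated molecules at B3LYP-D3(BJ)/def2-TZVP//B3LYP-D3(BJ)/def2-SVP in the gas phase. Beside it stands a reaction energy in electronic energy between the separate, relaxed molecules of the two sides at B3LYP-D3(BJ)/def2-TZVP//B3LYP-D3(BJ)/def2-SVP in the gas phase that comes to -35.7 kcal/mol. Set against B3LYP-D3(BJ)/def2-SVP, B3LYP-D3(BJ)/def2-TZVP//B3LYP-D3(BJ)/def2-SVP raises the barrier, counted from the separated molecules, by 5.2 kcal/mol, both in electronic energy in the gas phase.

Next, go back to the first basis set and change the functional. That calculation comes out with a barrier of 8.7 kcal/mol in electronic energy above the separated molecules at PBE0-D3(BJ)/def2-SVP//B3LYP-D3(BJ)/def2-SVP in the gas phase. With it goes a reaction energy in electronic energy between the separate, relaxed molecules of the two sides at PBE0-D3(BJ)/def2-SVP//B3LYP-D3(BJ)/def2-SVP in the gas phase that comes to -55.7 kcal/mol. Set against B3LYP-D3(BJ)/def2-SVP, PBE0-D3(BJ)/def2-SVP//B3LYP-D3(BJ)/def2-SVP lowers the barrier, counted from the separated molecules, by 1.3 kcal/mol, both in electronic energy in the gas phase.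

Two levels remain, and they share one basis set. The first of them returns a barrier of 14.9 kcal/mol in electronic energy above the separated molecules at M06-2X/6-311+G(d,p)//B3LYP-D3(BJ)/def2-SVP in the gas phase. Its partner figure is a reaction energy in electronic energy between the separate, relaxed molecules of the two sides at M06-2X/6-311+G(d,p)//B3LYP-D3(BJ)/def2-SVP in the gas phase that comes to -48.1 kcal/mol. Set against B3LYP-D3(BJ)/def2-SVP, M06-2X/6-311+G(d,p)//B3LYP-D3(BJ)/def2-SVP raises the barrier, counted from the separated molecules, by 4.9 kcal/mol, both in electronic energy in the gas phase.

The last single point yields a barrier of 17.4 kcal/mol in electronic energy above the separated molecules at ωB97X-D/6-311+G(d,p)//B3LYP-D3(BJ)/def2-SVP in the gas phase. Beside that barrier stands a reaction energy in electronic energy between the separate, relaxed molecules of the two sides at ωB97X-D/6-311+G(d,p)//B3LYP-D3(BJ)/def2-SVP in the gas phase that comes to -47.3 kcal/mol. Set against B3LYP-D3(BJ)/def2-SVP, ωB97X-D/6-311+G(d,p)//B3LYP-D3(BJ)/def2-SVP raises the barrier, counted from the separated molecules, by 7.4 kcal/mol, both in electronic energy in the gas phase.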